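A four-membered ring: that is what the forecaster pictured on seeing the two molecules side by side. I follow that thought, one step at a time.

The structures come before anything else. The reactants are `OC[C:9]#[N:6]` and `C[C:4](=O)[NH2:7]`. The product is `C[C:4](=O)/[N:6]=[C:9](/CO)[NH2:7]`, one molecule. I read off the changes. C9-N7 forms. N6-C4 forms. C4-N7 breaks. The four reacting atoms are C4, N7, C9 and N6, so they make a ring of four atoms at the saddle point. In the reactant C9 carries the hydroxymethyl group and the triple bond to N6. In the product C9 is drawn with a double bond to N6 and with the amino group on it.

Now the forecaster's reasoning. The forecaster argued that a four-centre arrangement would give poor overlap. It reasoned that the lone pair on the nitrile nitrogen would have to reach the carbonyl carbon from an awkward angle. It thought that the amide nitrogen would have to bend its lone pair toward the nitrile carbon, and that the amide's own conjugation would be given up in doing so. The forecaster assumed that nothing in the gas phase would ease this. On the barrier, the forecaster expected a high one for these reasons.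

Next, the look of the transition state. The forecaster expected the product to profit from conjugation over N6, C9 and N7, and it reasoned that the reaction should release energy. It inferred that this would keep the transition state at a middling geometry. The forecaster pictured the carbonyl carbon well pyramidalised. It expected the forming bond from N6 to be fairly advanced, and it expected the breaking bond to N7 to be stretched but not broken. The forecaster judged that the overall reorganisation would make the transition state central.

That is the forecast. Now the calculation, geometry before energy. The saddle point shows 1.63 Å for C9-N7 and 2.08 Å for N6-C4 and 1.62 Å for C4-N7 at the transition state. I want the two bonds at the carbonyl carbon side by side: N6-C4 at the transition state, 2.08 Å, is longer than C4-N7, 1.62 Å.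

Lengths alone do not give me electron sharing. I need a convention for that: the bond orders are of Wiberg's kind, in the IAO basis and the charges are IAO charges, at B3LYP-D3(BJ)/def2-SVP on the data set's geometries. For the two forming bonds, the bond order of C9-N7 at the transition state, 0.68, is larger than that of N6-C4, 0.31. The breaking bond shows a bond order of 0.73 for C4-N7 at the transition state, and the nitrile bond shows a bond order of 2.17 for C9-N6. On each bond's share of its change: C9-N7 stands at 54% of its change in bond order, N6-C4 stands at 26% of its change in bond order, and C4-N7 stands at 40% of its change in bond order. Over the set, the three forming and breaking bonds have made 40% of their change in bond order on average. The calculation also gives a synchronicity of 0.83 at the transition state.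

Where does the charge sit in the ring? The calculation gives C4 with a charge of 0.47 e at the transition state and N6 with a charge of -0.43 e. It gives C9 with a charge of 0.16 e and N7 with a charge of -0.37 e.

Now I need energies, and a convention for them: unless something else is named, an energy here is an electronic energy at B3LYP-D3/TZVP in the gas phase, and a barrier is counted from the separate reactants, each as the data set optimised it on its own. The energies are the RGD1 data set's own, at B3LYP-D3/TZVP; the set assigned the saddle point to this reaction with a trained classifier and reports no path followed from it at a DFT level; bond orders and charges are ours, at B3LYP-D3(BJ)/def2-SVP on the data set's geometries. The calculation gives a barrier in electronic energy at B3LYP-D3/TZVP in the gas phase (above the separate reactants, each as the data set optimised it on its own) that comes to 48.5 kcal/mol. For the two sides it gives a reaction energy in electronic energy at B3LYP-D3/TZVP in the gas phase (between the molecules of the two sides, each as the data set optimised it on its own) that comes to -18.3 kcal/mol. For the back reaction it gives a reverse barrier of 66.8 kcal/mol in electronic energy at B3LYP-D3/TZVP in the gas phase (above the product as the data set optimised it on its own).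

Now I go item by item. On the barrier: the blind forecast of 40.0 kcal/mol for the barrier in electronic energy at B3LYP-D3/TZVP in the gas phase (above the separate reactants, each as the data set optimised it on its own) came out 8.5 kcal/mol too low. On the bond from the nitrile nitrogen to the carbonyl carbon: the blind forecast of 1.70 Å for N6-C4 at the transition state came out 0.38 Å too short. On the old amide bond: the forecast of 1.85 Å for C4-N7 came out 0.23 Å too long. On the position of the transition state: the blind forecast that the transition state would be central holds: the transition state is central.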